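`N#C[C:4]#[N+:2][O-:8].CO[C:1]1=[CH:6]CCCC1=O>>CO[C@:1]12C(=O)CCC[C@H:6]1[C:4](C#N)=[N:2][O:8]2`

`N#C[C:4]#[N+:2][O-:8].C[C:1]1=[CH:6]CCCC1=O>>C[C@@:1]12C(=O)CCC[C@@H:6]1[C:4](C#N)=[N:2][O:8]2`

The two reactions shown share their class: either one, taken from left to right as drawn, is a 1,3-dipolar cycloaddition of a nitrile oxide to an alkene.

The single change between the two structures is the group on C1: the methoxy member has a methoxy group there, the methyl member a methyl group. The left-hand side of each reaction holds two molecules. One is the same in both: a cyano group on C4, C4 triple-bonded to N2, and N2 carrying O8, with a formal plus charge on N2 and a formal minus charge on O8. The other is a six-membered ring ketone with a ring double bond between C6 and C1, where C1 is the ring carbon next to the carbonyl carbon. The right-hand side is one molecule. Two bonds form: C4-C6 and O8-C1. They close a new five-membered ring of C1, C6, C4, N2 and O8, which shares C1 and C6 with the six-membered ring. C6-C1 drops to a single bond, C4-N2 drops from a triple to a double bond, and the formal charges on N2 and O8 are gone. No pair of atoms loses its link. The changed group stands directly on C1, an atom whose bonds change, on both sides: on the left on a carbon of the ring double bond, on the right on a carbon shared by the two rings that also carries O8.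

The same structures, those optimised at B3LYP-D3(BJ)/def2-SVP, are used at both levels; both reaction energies are defined alike: the difference between the separate, relaxed molecules of the two sides, with the left-hand side subtracted; what is compared throughout is the electronic reaction energy in the gas phase; a difference of 1.0 kcal/mol or less is too close to call; above that, the lower reaction energy is the more negative or less positive one.

At B3LYP/def2-SVP the methoxy member shows a reaction energy of -32.8 kcal/mol, the methyl member one of -28.8 kcal/mol: a difference of 4.0 kcal/mol, and the methoxy member lies lower.

For the reaction energy at B3LYP-D3(BJ)/def2-SVP the calculation returns -40.9 kcal/mol for the methoxy member and -37.0 kcal/mol for the methyl member: the methoxy member is lower in reaction energy by 3.9 kcal/mol.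

The methyl member's reaction energy less the methoxy member's equals the energy of an exchange on paper, in which the methyl member's reaction runs forwards and the methoxy member's backwards.

The methoxy member's reaction energy shifts by -8.1 kcal/mol between B3LYP/def2-SVP and B3LYP-D3(BJ)/def2-SVP; the methyl member's shifts by -8.2 kcal/mol; that takes the difference from +4.0 kcal/mol to +3.9 kcal/mol: a change of 0.1 kcal/mol.

The count for this class covers 865 pairs built from 961 reactions: this change of level shifts a reaction energy by 7.4 kcal/mol and the difference within a pair by 0.6 kcal/mol, median sizes; in eight pairs out of ten the difference changes by at most 1.3 kcal/mol; ranking is possible at B3LYP/def2-SVP for 597 pairs: at B3LYP-D3(BJ)/def2-SVP the ranking comes out the same in 528, opposite in 8, too close to call in 61; that count includes this pair.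

For one more pair from the class, carry the difference at B3LYP/def2-SVP over unchanged; eight times out of ten the difference at B3LYP-D3(BJ)/def2-SVP lies within 1.3 kcal/mol of that; the lower member stays the lower in 528 of 597 pairs that can be ranked; one reaction energy alone shifts by 7.4 kcal/mol in the median, at least double the 0.6 kcal/mol of a difference; the 1.3 kcal/mol reflects how the differences scatter, not how accurate either level is.

The rule, applied to this pair, misses by 0.1 kcal/mol, within the 1.3 kcal/mol allowed; at B3LYP/def2-SVP as at B3LYP-D3(BJ)/def2-SVP, the lower reaction energy belongs to the methoxy member.

How often such an estimate holds was counted on some computed cases of the class; for further cases it may hold less often.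

On the same geometries the more reliable ωB97M-V/def2-TZVP gives reaction energies of -52.5 kcal/mol for the methoxy member and -48.6 kcal/mol for the methyl member.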